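How high is the barrier of this step, and which number should I quote when one saddle point comes with several?

Start with the drawing, `N#CC[C:8](CC#N)=[S+:4][O-:9].FC(F)(F)OC[C:6]#[CH:7]>>N#CC[C:8]1(CC#N)[S:4][O:9][C:6](COC(F)(F)F)=[CH:7]1`, and look at what sits on the reacting atoms. Two cyanomethyl groups stand on C8, which is double-bonded to the positively charged S4, and S4 carries the negatively charged O9. On the other partner, C6 bears the trifluoromethoxymethyl group and C7 bears a hydrogen. C8-C7 and O9-C6 form, C8-S4 drops to a single bond, and C6-C7 drops to a double bond. The ring of the product has five atoms: C8, S4, O9, C6 and C7.

As drawn, from left to right, this step is a 1,3-dipolar cycloaddition of a sulfine (a thiocarbonyl oxide) to an alkyne.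

From the structures the forecaster reasoned that the two cyanomethyl groups would pull electron density from C8 and lower the empty orbital of the dipole. It thought the trifluoromethoxymethyl group would do little to raise the filled orbital of the alkyne, so that the electronic match should be only moderate. Bending the linear alkyne should cost energy, and the sulfine should have to fold as well. The forecaster inferred its barrier from this match and these costs. For the reaction energy the forecaster reasoned that two pi bonds would be traded for two new sigma bonds. The new oxygen-carbon bond should be strong, while the weak sulfur-oxygen link in the ring should give some of that back. The forecaster concluded that the step should be clearly downhill.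

Now to the climb itself. Barriers are counted from the separated molecules; unless something else is named they are given in electronic energy, in the gas phase, at ωB97M-V/def2-TZVP//B3LYP-D3(BJ)/def2-SVP. The calculation gives a barrier of 18.2 kcal/mol in electronic energy above the separated molecules at ωB97M-V/def2-TZVP//B3LYP-D3(BJ)/def2-SVP in the gas phase. The blind forecast of 19.0 kcal/mol for the barrier in electronic energy above the separated molecules at ωB97M-V/def2-TZVP//B3LYP-D3(BJ)/def2-SVP in the gas phase was 0.8 kcal/mol too high, which counts as a hit.

That is one kind of energy, and others stand beside it. Zero-point energy is the vibrational energy a molecule keeps even in its lowest state. Counted with it, the step has a barrier of 18.9 kcal/mol in electronic energy with zero-point energy above the separated molecules at ωB97M-V/def2-TZVP//B3LYP-D3(BJ)/def2-SVP in the gas phase. Enthalpy comes next, with a barrier of 18.5 kcal/mol in enthalpy above the separated molecules at ωB97M-V/def2-TZVP//B3LYP-D3(BJ)/def2-SVP in the gas phase. The harmonic treatment then brings a barrier of 32.1 kcal/mol in free energy (harmonic, 1 atm) above the separated molecules at ωB97M-V/def2-TZVP//B3LYP-D3(BJ)/def2-SVP in the gas phase. Changing the standard state gives a barrier of 30.2 kcal/mol in free energy (harmonic, 1 M) above the separated molecules at ωB97M-V/def2-TZVP//B3LYP-D3(BJ)/def2-SVP in the gas phase. With the low modes treated apart, the saddle point stands at a barrier of 33.2 kcal/mol in free energy (low modes after Grimme, 1 atm) above the separated molecules at ωB97M-V/def2-TZVP//B3LYP-D3(BJ)/def2-SVP in the gas phase. The other standard state then gives a barrier of 31.3 kcal/mol in free energy (low modes after Grimme, 1 M) above the separated molecules at ωB97M-V/def2-TZVP//B3LYP-D3(BJ)/def2-SVP in the gas phase.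

Now keep the structures and change the method. On the geometries optimised at B3LYP-D3(BJ)/def2-SVP, the saddle point's and those of the minima on both sides, the barrier in electronic energy above the separated molecules in the gas phase comes to 8.4 kcal/mol at B3LYP-D3(BJ)/def2-SVP, 7.0 kcal/mol at B3LYP-D3(BJ)/6-31G(d), 15.9 kcal/mol at B3LYP-D3(BJ)/def2-TZVP, 13.1 kcal/mol at M06-2X/6-311+G(d,p) and 18.2 kcal/mol at ωB97M-V/def2-TZVP. Taken one at a time, set against B3LYP-D3(BJ)/def2-SVP, B3LYP-D3(BJ)/6-31G(d)//B3LYP-D3(BJ)/def2-SVP lowers the barrier, counted from the separated molecules, by 1.3 kcal/mol, both in electronic energy in the gas phase. In the same comparison, set against B3LYP-D3(BJ)/def2-SVP, B3LYP-D3(BJ)/def2-TZVP//B3LYP-D3(BJ)/def2-SVP raises the barrier, counted from the separated molecules, by 7.6 kcal/mol, both in electronic energy in the gas phase. Likewise, set against B3LYP-D3(BJ)/def2-SVP, M06-2X/6-311+G(d,p)//B3LYP-D3(BJ)/def2-SVP raises the barrier, counted from the separated molecules, by 4.8 kcal/mol, both in electronic energy in the gas phase.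

Continuum solvent comes last. Going from the gas phase to a conductor-like polarizable continuum model of toluene at B3LYP-D3(BJ)/def2-SVP, in electronic energy, raises the barrier, counted from the separated molecules, by 2.4 kcal/mol. Then, going from the gas phase to the SMD (solvation model based on density) continuum model of toluene at B3LYP-D3(BJ)/def2-SVP, in electronic energy, raises the barrier, counted from the separated molecules, by 2.2 kcal/mol. The second solvent comes in the same way: going from the gas phase to a conductor-like polarizable continuum model of acetonitrile at B3LYP-D3(BJ)/def2-SVP, in electronic energy, raises the barrier, counted from the separated molecules, by 4.4 kcal/mol. Finally, going from the gas phase to the SMD (solvation model based on density) continuum model of acetonitrile at B3LYP-D3(BJ)/def2-SVP, in electronic energy, raises the barrier, counted from the separated molecules, by 3.9 kcal/mol.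

Where does the step lead? The step ends with a reaction energy in electronic energy between the separate, relaxed molecules of the two sides at ωB97M-V/def2-TZVP//B3LYP-D3(BJ)/def2-SVP in the gas phase that comes to -57.0 kcal/mol. The blind forecast of -33.0 kcal/mol for the reaction energy in electronic energy between the separate, relaxed molecules of the two sides at ωB97M-V/def2-TZVP//B3LYP-D3(BJ)/def2-SVP in the gas phase was 24.0 kcal/mol too high. The path ends with a reaction energy in electronic energy between the minima at the two ends of the path at ωB97M-V/def2-TZVP//B3LYP-D3(BJ)/def2-SVP in the gas phase that comes to -48.8 kcal/mol. The same path carries a reaction energy in electronic energy between the minima at the two ends of the path at B3LYP-D3(BJ)/def2-SVP in the gas phase that comes to -55.4 kcal/mol.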